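`C/[N:6]=[N+:3](\C)[N-:5]C1CC1.CO[CH:9]=[CH2:1]`

The ring of atoms in which the bonds change runs N6, N3, N5, C1, C9: five atoms at the saddle point of `C/[N:6]=[N+:3](\C)[N-:5]C1CC1.CO[CH:9]=[CH2:1]>>CO[C@@H:9]1[N:6](C)[N:3](C)[N:5](C2CC2)[CH2:1]1`. As drawn, from left to right, this step is a 1,3-dipolar cycloaddition of an azimine to an alkene. In the azimine, N3 carries a methyl group and a formal positive charge, N6 carries another methyl group and is double-bonded to N3, and N5 carries the cyclopropyl ring and a formal negative charge. In the alkene, C9 carries the methoxy group and is double-bonded to the methylene end C1. Two bonds form, N6-C9 and N5-C1. C9-C1 drops to a single bond, and N6-N3 drops to a single bond. The product is a saturated ring of five members, with three nitrogen atoms in a row and two carbon atoms. The saddle point is endo, with methoxy as the reference group.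

The saddle point and the minima on both sides were optimised at B3LYP-D3(BJ)/def2-SVP, and every other level named below is a single point on those geometries. How high is the barrier at the geometry's own level? How far does that number differ at each of the other levels? What becomes of the reaction energy? What follows is electronic energy at B3LYP-D3(BJ)/def2-SVP in the gas phase, with each barrier counted from the separated molecules, wherever nothing else is named.

The shifts come first, taken one level at a time. To begin, going from B3LYP-D3(BJ)/def2-SVP to B3LYP/6-31G(d)//B3LYP-D3(BJ)/def2-SVP, in electronic energy in the gas phase, raises the barrier, counted from the separated molecules, by 8.6 kcal/mol. With that basis set kept, going from B3LYP-D3(BJ)/def2-SVP to B3LYP-D3(BJ)/6-31G(d)//B3LYP-D3(BJ)/def2-SVP, in electronic energy in the gas phase, moves the barrier, counted from the separated molecules, by 0.5 kcal/mol: the two values count as about the same. A third basis set brings the next case: going from B3LYP-D3(BJ)/def2-SVP to B3LYP-D3(BJ)/def2-TZVP//B3LYP-D3(BJ)/def2-SVP, in electronic energy in the gas phase, raises the barrier, counted from the separated molecules, by 5.3 kcal/mol. Two further levels remain. On the basis set of the geometry, going from B3LYP-D3(BJ)/def2-SVP to PBE0-D3(BJ)/def2-SVP//B3LYP-D3(BJ)/def2-SVP, in electronic energy in the gas phase, moves the barrier, counted from the separated molecules, by 0.9 kcal/mol: the two values count as about the same. The final level has a basis set of its own, and going from B3LYP-D3(BJ)/def2-SVP to ωB97X-D/6-311+G(d,p)//B3LYP-D3(BJ)/def2-SVP, in electronic energy in the gas phase, raises the barrier, counted from the separated molecules, by 5.2 kcal/mol.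

Now the barriers themselves, with the geometry's own level at the head and the others in the same order. With the saddle point and the minima on both sides kept as optimised at B3LYP-D3(BJ)/def2-SVP, the barrier in electronic energy above the separated molecules in the gas phase comes to 15.6 kcal/mol at B3LYP-D3(BJ)/def2-SVP, 24.2 kcal/mol at B3LYP/6-31G(d), 15.1 kcal/mol at B3LYP-D3(BJ)/6-31G(d), 20.9 kcal/mol at B3LYP-D3(BJ)/def2-TZVP, 14.7 kcal/mol at PBE0-D3(BJ)/def2-SVP and 20.8 kcal/mol at ωB97X-D/6-311+G(d,p).

The step as a whole comes out with a reaction energy that comes to -31.0 kcal/mol in electronic energy between the separate, relaxed molecules of the two sides at B3LYP-D3(BJ)/def2-SVP in the gas phase. The next two levels give a reaction energy that comes to -23.0 kcal/mol in electronic energy between the separate, relaxed molecules of the two sides at B3LYP/6-31G(d)//B3LYP-D3(BJ)/def2-SVP in the gas phase and a reaction energy that comes to -31.1 kcal/mol in electronic energy between the separate, relaxed molecules of the two sides at B3LYP-D3(BJ)/6-31G(d)//B3LYP-D3(BJ)/def2-SVP in the gas phase. Next comes a reaction energy that comes to -22.9 kcal/mol in electronic energy between the separate, relaxed molecules of the two sides at B3LYP-D3(BJ)/def2-TZVP//B3LYP-D3(BJ)/def2-SVP in the gas phase. The final two levels give a reaction energy that comes to -38.6 kcal/mol in electronic energy between the separate, relaxed molecules of the two sides at PBE0-D3(BJ)/def2-SVP//B3LYP-D3(BJ)/def2-SVP in the gas phase and a reaction energy that comes to -34.7 kcal/mol in electronic energy between the separate, relaxed molecules of the two sides at ωB97X-D/6-311+G(d,p)//B3LYP-D3(BJ)/def2-SVP in the gas phase.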